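`CS(=O)(=O)n1[cH:1][cH:9][cH:4][cH:7]1.C1COC([CH:6]=[O:2])O1`

Look at the two molecules as drawn, and tell me what sits where. One of them has a five-membered ring holding a nitrogen that carries a methylsulfonyl group. C1 and C7 are the ring carbons bonded to that nitrogen. The other molecule is an aldehyde: C6 is doubly bonded to O2, and C6 also carries a five-membered ring, through the ring carbon that stands between two oxygens. Here is the step: `CS(=O)(=O)n1[cH:1][cH:9][cH:4][cH:7]1.C1COC([CH:6]=[O:2])O1>>CS(=O)(=O)N1[C@H:1]2[CH:9]=[CH:4][C@@H:7]1[O:2][C@@H:6]2C1OCCO1`.

As drawn, from left to right, this step is a hetero-Diels-Alder reaction of a diene with a heterodienophile.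

What has to change? You can read it off the drawing: C1-C6 forms and C7-O2 forms. C6-O2, C1-C9 and C4-C7 drop to single bonds, and C9-C4 rises to a double bond. The saddle point and the minima on both sides were optimised at B3LYP-D3(BJ)/def2-SVP, and at that saddle point the reacting atoms form a ring of six atoms, endo in shape. Every other level you meet today is a single point on those geometries. So what are your questions? How high is the barrier, and how far does that number differ from level to level? And what does the reaction energy come to?

You need a convention for any height: unless something else is named, an energy here is an electronic energy at B3LYP-D3(BJ)/def2-SVP in the gas phase and a barrier is counted from the separated molecules. Where does the saddle point stand, then? The calculation gives a barrier of 18.5 kcal/mol above the separated molecules, in electronic energy at B3LYP-D3(BJ)/def2-SVP in the gas phase.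

Now the single points, one after another. The opening one brings a barrier of 18.2 kcal/mol above the separated molecules, in electronic energy at M06-2X/6-31G(d)//B3LYP-D3(BJ)/def2-SVP in the gas phase. Next to it stands a barrier of 20.7 kcal/mol above the separated molecules, in electronic energy at M06-2X/6-311+G(d,p)//B3LYP-D3(BJ)/def2-SVP in the gas phase. Then you meet a barrier of 18.9 kcal/mol above the separated molecules, in electronic energy at PBE0-D3(BJ)/def2-TZVP//B3LYP-D3(BJ)/def2-SVP in the gas phase. The remaining single point yields a barrier of 19.8 kcal/mol above the separated molecules, in electronic energy at ωB97X-D/def2-SVP//B3LYP-D3(BJ)/def2-SVP in the gas phase.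

What about the two sides of the reaction? The geometry's own level gives a reaction energy that comes to 5.3 kcal/mol between the separate, relaxed molecules of the two sides, in electronic energy at B3LYP-D3(BJ)/def2-SVP in the gas phase. Take the same sequence of single points, and you find a reaction energy that comes to -1.5 kcal/mol between the separate, relaxed molecules of the two sides, in electronic energy at M06-2X/6-31G(d)//B3LYP-D3(BJ)/def2-SVP in the gas phase. Alongside it comes a reaction energy that comes to 3.1 kcal/mol between the separate, relaxed molecules of the two sides, in electronic energy at M06-2X/6-311+G(d,p)//B3LYP-D3(BJ)/def2-SVP in the gas phase. Then there is a reaction energy that comes to 3.5 kcal/mol between the separate, relaxed molecules of the two sides, in electronic energy at PBE0-D3(BJ)/def2-TZVP//B3LYP-D3(BJ)/def2-SVP in the gas phase. The sequence closes with a reaction energy that comes to 1.7 kcal/mol between the separate, relaxed molecules of the two sides, in electronic energy at ωB97X-D/def2-SVP//B3LYP-D3(BJ)/def2-SVP in the gas phase.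

How far does each barrier lie from the geometry's own value? Go through the levels once more, in the same order. For the opening single point, in electronic energy in the gas phase, the change from B3LYP-D3(BJ)/def2-SVP to M06-2X/6-31G(d)//B3LYP-D3(BJ)/def2-SVP moves the barrier, counted from the separated molecules, by 0.3 kcal/mol: the two values count as about the same. Turn to its neighbour: in electronic energy in the gas phase, the change from B3LYP-D3(BJ)/def2-SVP to M06-2X/6-311+G(d,p)//B3LYP-D3(BJ)/def2-SVP raises the barrier, counted from the separated molecules, by 2.2 kcal/mol. And the next one? In electronic energy in the gas phase, the change from B3LYP-D3(BJ)/def2-SVP to PBE0-D3(BJ)/def2-TZVP//B3LYP-D3(BJ)/def2-SVP moves the barrier, counted from the separated molecules, by 0.4 kcal/mol: the two values count as about the same. You have one single point left: in electronic energy in the gas phase, the change from B3LYP-D3(BJ)/def2-SVP to ωB97X-D/def2-SVP//B3LYP-D3(BJ)/def2-SVP raises the barrier, counted from the separated molecules, by 1.3 kcal/mol.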